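The ring of atoms in which the bonds change belongs to the sultine on the left of this reaction: `O=[S@:4]1[O:2][CH2:1][CH:3]=[CH:6][C@@H:9]1c1ccccc1Cl>>O=[S:4]=[O:2].Clc1ccccc1/[CH:9]=[CH:6]/[CH:3]=[CH2:1]`.

As drawn, from left to right, this step is a retro-hetero-Diels-Alder loss of sulfur dioxide from a sultine to a diene.

What does the ring hold? Sulfur S4 carries an exocyclic oxygen and is bonded to O2 and to C9. O2 is joined to the methylene carbon C1, C1 to C3, C3 by a double bond to C6, and C6 to C9.

What sits at the reacting carbons? C9 bears one hydrogen and an ortho-chlorophenyl group, C3 and C6 one hydrogen each. C9 and S4 are stereocentres as drawn.

Which bonds break? Two do: C9-S4 and C1-O2. The sulfur leaves the ring with both its oxygens as sulfur dioxide, in which O2-S4 rises to a double bond.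

What is new in the carbon chain? C9-C6 rises to a double bond, trans as drawn, C3-C1 rises to a double bond at a terminal methylene, and C6-C3 drops to a single bond.

What shape does the saddle point have? There the reacting atoms form a ring of six atoms, and the shape is exo.

One level throughout, B3LYP-D3(BJ)/def2-SVP, gas phase, geometries and harmonic frequencies included; in this class one molecule passes through the saddle point; each barrier is taken from the reactant at its lowest located minimum.

The energy that vibrations keep at absolute zero, the zero-point energy, differs between starting point and saddle point: that difference is added to the electronic barrier.

This step's barrier is 20.2 kcal/mol in electronic energy and 18.3 kcal/mol with zero-point energy: a correction of -1.9 kcal/mol.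

The class is counted over 324 steps: their median correction is -1.7 kcal/mol, and four in five of them fall between -1.9 kcal/mol and -1.5 kcal/mol; the step told here lies at the lower end of that range.

To estimate a further step of this class, take 1.7 kcal/mol off its electronic barrier and expect to be within 0.2 kcal/mol, as for at least four in five counted steps.

Here: 18.5 kcal/mol with the median correction, 18.3 kcal/mol by the calculation: 0.2 kcal/mol apart, inside the margin.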